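In `COc1cccc(/[CH:1]=[CH:2]/[CH2:5][N:4]=[N+:9]=[N-:3])c1>>COc1cccc([C@H:1]([CH:2]=[CH2:5])[N:3]=[N+:9]=[N-:4])c1`, the bond N3-C1 has to form and the bond N4-C5 has to break. As drawn, from left to right, this step is a [3,3]-sigmatropic shift of an allylic azide (Winstein rearrangement). The reactant carries a chain of three carbons, C1, C2 and C5, on an aromatic ring. C1 is bonded to the ring and bears one hydrogen, C2 bears one hydrogen, and C5 is a methylene carbon. C1 and C2 share the double bond of the chain, drawn trans, with the aromatic ring on C1 and C5 on C2 at opposite ends of that double bond. The azide group is attached to C5 through N4, with N9 as its central nitrogen and N3 as its terminal nitrogen; the formal positive charge stands on N9 and the formal negative charge on N3. The aromatic ring bears a methoxy group meta to the chain, and no bond of the ring or of the methoxy group changes. The new bond joins the two ends of the atom sequence C1, C2, C5, N4, N9, N3. Within the chain, C5-C2 rises to a double bond and C2-C1 drops to a single bond. N4-N9 and N9-N3 are drawn as double bonds on both sides of the arrow, and the three nitrogens stay joined as one azide group. In the product, C5 is a terminal methylene carbon, N4 is the terminal nitrogen with the formal negative charge, and C1 is a stereocentre, drawn with one configuration, that bears the aromatic ring, one hydrogen, C2 and the azide group through N3. Electronic energies in the gas phase, barriers from the reactant at its lowest located minimum; both levels on geometries from B3LYP-D3(BJ)/def2-SVP. At B3LYP-D3(BJ)/def2-SVP this step's barrier is 25.1 kcal/mol, at ωB97M-V/def2-TZVP 28.0 kcal/mol: a move by +2.9 kcal/mol. Eight of ten of the 46 steps of its class computed alike show a move between +2.3 kcal/mol and +3.3 kcal/mol, with a median of +2.6 kcal/mol: this step lies inside that span. The barrier at B3LYP-D3(BJ)/def2-SVP with the class's median added came within 0.7 kcal/mol of the barrier at ωB97M-V/def2-TZVP in eight of ten or more of these steps: allow for as much on a next step of the class. On this step itself 25.1 kcal/mol with the median added gives 27.7 kcal/mol, 0.3 kcal/mol from the 28.0 kcal/mol at ωB97M-V/def2-TZVP: within that allowance; without the median added the miss is 2.9 kcal/mol; this step is one of the 46 steps counted.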